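The forecaster's first thought was that the four reacting atoms should make for a very demanding hydrogen shift. Let me put the case down before I go on. The reactant is `C[CH:7]([CH:4]=O)[CH3:8]`. The products are `C[CH:7]=[CH2:8]` and `O=[CH2:4]`. I read the bonds off the drawing. C8-H8 breaks. C4-H8 forms. C7-C4 breaks. C8-C7 rises to a double bond. The reacting atoms H8, C8, C7 and C4 close a ring of four atoms at the transition state.

Now the reasoning of the forecaster, step by step. The forecaster reasoned that a ring this small would force poor orbital overlap. It reasoned that the hydrogen would sit between two carbons at an acute angle. The forecaster argued that both breaking bonds should give way before any help could come from the forming bonds. It thought the carbonyl group could take up some electron density at the accepting carbon. It thought the methyl group on the alkene carbon would help slightly. The forecaster judged that neither effect could offset the cost of the small ring, so it expected a very high barrier. On the geometry, the forecaster pictured a hydrogen placed roughly evenly between its two carbons. Both partial bonds to hydrogen should then be stretched to like lengths, and the forecaster expected the breaking one to be the slightly shorter of the two. For the look of the transition state, the forecaster guessed central.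

The energies at B97-D3/def2-mSVP are electronic energies in the gas phase, each side as the set optimised it, the molecules of a side together as one complex: the energies and the saddle point come from the data set of Grambow, Pattanaik and Green, which checked that the motion of the imaginary mode fits the bonds that change and reports no path followed down from the saddle point. Ours, at B3LYP-D3(BJ)/def2-SVP on the set's geometries, are the bond orders (Wiberg, IAO basis), the IAO charges and any energy named at that level.

I take the hydrogen's old bond as my opening question. How long is it? The optimised reactant has C8-H8 at 1.10 Å in the reactant. The saddle point geometry shows C8-H8 at 1.66 Å at the transition state. On that length: the forecast of 1.40 Å for C8-H8 was 0.26 Å too short.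

Next, the new bond to the aldehyde carbon. I find C4-H8 at 1.27 Å, to set beside C4-H8 at 1.12 Å in the products' complex. The blind forecast of 1.48 Å for C4-H8 at the transition state was 0.21 Å too long.

Then the carbon-carbon bond that has to go. The calculation puts C7-C4 at 1.52 Å in the reactant and C7-C4 at 1.77 Å at the transition state.

Lengths are one measure. Bond orders are the other. On how far each bond has come: C8-H8 stands at 73% of its change in bond order, and C4-H8 stands at 66% of its change in bond order. For the carbon-carbon bond, C7-C4 stands at 35% of its change in bond order. The forecaster's guess that both breaking bonds would give way first did not hold, as C7-C4 lags behind the forming C4-H8. The alkene bond shows a bond order of 1.19 for C8-C7. Over the set, the three forming and breaking bonds have made 58% of their change in bond order on average. Where that places the saddle point: the blind forecast that the transition state would be central holds: the transition state is central.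

The mode at the saddle point carries a single imaginary frequency of 1228i cm-1.

Now the energies. The step comes out with a reaction energy of 28.5 kcal/mol. For the way back there is a 45.6 kcal/mol reverse barrier above the products' complex. In the forward direction the computed result is a barrier above the reactant that comes to 74.1 kcal/mol. As for the height, the blind forecast of 79.0 kcal/mol for the barrier was 4.9 kcal/mol too high.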